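Which transition state and which barrier belong to each of the two paths open to `C[C:4]([CH3:1])([CH2:3]C#N)[N+:2](=[O:10])[O-:7]`, the one that takes a methylene hydrogen and the one that takes a methyl hydrogen, and what goes with the barrier?

Both paths start from this one molecule. Its C4 carries N2 of the nitro group, two methyl groups and a methylene group that bears the cyano group. Both paths give the second product `[O:10]=[N:2][OH:7]`, with O7 of the nitro group taking the hydrogen. What differs is the carbon that gives that hydrogen up.

The methylene hydrogen path is drawn as `C[C:4](C)([CH2:3]C#N)[N+:2](=[O:10])[O-:7]>>C[C:4](C)=[CH:3]C#N.[N:2](=[O:10])[OH:7]`. H3-O7 forms, H3-C3 breaks and C4-N2 breaks in the same step, and C3-C4 rises to a double bond. Its alkene, `CC(C)=CC#N`, has the cyano group on a carbon of the new double bond.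

The methyl hydrogen path is drawn as `C[C:4](CC#N)([CH3:1])[N+:2](=[O:10])[O-:7]>>C[C:4](CC#N)=[CH2:1].[N:2](=[O:10])[OH:7]`. H1-O7 forms, H1-C1 breaks and C4-N2 breaks in the same step, and C1-C4 rises to a double bond. Its alkene, `[CH2:1]=[C:4](C)CC#N`, keeps the cyano group on a methylene group joined to C4.

Bond orders are Wiberg bond orders in the IAO basis and charges are IAO charges, at B3LYP-D3(BJ)/def2-SVP. Three questions stand open. How far have the changing bonds come at each transition state? How high is each barrier from the shared reactant? And what at the transition state goes with the barrier?

Take the methylene hydrogen path. At the transition state of the methylene hydrogen path, H3-C3 and H3-O7 are about equally far along. In the same structure, C4-N2 and H3-C3 are about equally far along at the transition state of the methylene hydrogen path. The hydrogen in transit and the carbon it leaves carry a charge of 0.30 e on H3 at the transition state of the methylene hydrogen path and a charge of -0.37 e on C3.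

Now the methyl hydrogen path, where the hydrogen passes from a methyl carbon to the same oxygen. Here the two atoms of the breaking bond show a charge of 0.29 e on H1 at the transition state of the methyl hydrogen path and a charge of -0.44 e on C1.

As for the position of the saddle point along the reaction, the transition state is late in both paths. The two paths are about the same in the mean share of their change in bond order that the three forming and breaking bonds have made, the charge on C4 and the charge on O7, all at the transition state.

The energies come next. The level is ωB97M-V/def2-TZVP//B3LYP-D3(BJ)/def2-SVP in the gas phase, the energies are given in electronic energy and a barrier is counted from the reactant at its lowest located minimum, unless something else is named. For the two barriers, from the methyl hydrogen path to the methylene hydrogen path the barrier in electronic energy above the reactant at its lowest located minimum at ωB97M-V/def2-TZVP//B3LYP-D3(BJ)/def2-SVP in the gas phase goes down by 5.1 kcal/mol, from 47.2 kcal/mol to 42.1 kcal/mol. The methylene hydrogen path is favoured over the methyl hydrogen path, of the paths computed. A second pair of barriers stands beside these: the barrier in electronic energy above the reactant at its lowest located minimum at B3LYP-D3(BJ)/def2-SVP in the gas phase on the methyl hydrogen path, 44.3 kcal/mol, is higher than that on the methylene hydrogen path, 38.0 kcal/mol.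

The two reactions end at different alkenes and share their second product. The reaction energy in electronic energy between the separate, relaxed molecules of the two sides at ωB97M-V/def2-TZVP//B3LYP-D3(BJ)/def2-SVP in the gas phase on the methylene hydrogen path, 16.9 kcal/mol, is lower than that on the methyl hydrogen path, 21.7 kcal/mol.

Back to the two transition states: how do they compare in synchronicity? The synchronicity at the transition state of the methyl hydrogen path, 0.90, is smaller than that at the transition state of the methylene hydrogen path, 0.97. Next comes N2, the atom that parts from C4. The charge on N2 at the transition state of the methylene hydrogen path, 0.33 e, is more positive than that at the transition state of the methyl hydrogen path, 0.27 e.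

Does the charge on N2 at the transition state go along with the barrier here?

In this pair the lower barrier in electronic energy above the reactant at its lowest located minimum at ωB97M-V/def2-TZVP//B3LYP-D3(BJ)/def2-SVP in the gas phase goes with the more positive charge on N2 at the transition state.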